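Both structures show at once which groups stand on the reacting atoms. In `C[N-:2][N+:1]#[C:6]C(=O)OC`, C6 bears a methyl ester group and is joined by a triple bond to N1, which holds the formal positive charge. N1 is bonded to N2, which holds the formal negative charge and bears a methyl group. In `[CH:7]#[C:5]COC(=O)OC`, the triple bond lies between C5 and C7. C5 bears a methylene group, and that group carries the methyl carbonate group; C7 bears a single hydrogen. The labelled reaction is `COC(=O)[C:6]#[N+:1][N-:2]C.COC(=O)OC[C:5]#[CH:7]>>COC(=O)OC[c:5]1[n:2](C)[n:1][c:6](C(=O)OC)[cH:7]1`. As drawn, from left to right, this step is a 1,3-dipolar cycloaddition of a nitrile imine to an alkyne. The product, `COC(=O)OC[c:5]1[cH:7][c:6](C(=O)OC)[n:1][n:2]1C`, contains a five-membered ring with two adjacent nitrogen atoms. The new bonds in it are C6-C7 and N2-C5, so the ester group sits on the ring carbon bonded to N1, and the methylene group sits on the ring carbon bonded to the methylated nitrogen N2. C7 keeps its hydrogen in the ring. The nitrogen N1 gains no new bond as drawn, yet it stands in the ring between N2 and C6. C6-N1 and C7-C5 are triple as drawn in the reactants and are both ring bonds in the product.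

Bond orders are Wiberg bond orders in the IAO basis and charges are IAO charges. Barriers are counted from the complex of the two partners; unless something else is named they are given in electronic energy, in the gas phase, at B3LYP-D3(BJ)/def2-SVP. The pairs to watch are C6 with C7 and N2 with C5. At 1% of the stretch of the path in which the bonds change the electronic energy at B3LYP-D3(BJ)/def2-SVP in the gas phase is 5.4 kcal/mol above the complex of the two partners, with C6-C7 at 2.53 Å (bond order 0.08), N2-C5 at 2.69 Å (0.06). How high is the barrier? The calculation gives a barrier in electronic energy above the complex of the two partners at B3LYP-D3(BJ)/def2-SVP in the gas phase that comes to 7.1 kcal/mol, and beside it stands a barrier in electronic energy above the complex of the two partners at ωB97M-V/def2-TZVP//B3LYP-D3(BJ)/def2-SVP in the gas phase that comes to 9.9 kcal/mol. Where on the path does the transition state lie? The transition state comes at 17% of the stretch of the path in which the bonds change. How far have the bond changes come there? Judged by how far the bond changes have come at the transition state, 14% on average (under 40% early, over 60% late), the transition state is early; the per cent of the stretch says where it lies on the way, which is another measure. Do C6-C7 and N2-C5 change together or one after the other? Along the path C6-C7 changes before N2-C5. In numbers, C6-C7 is half changed at 40% of the stretch of the path in which the bonds change, and N2-C5 is half changed at 59% of that stretch. The path has a single stage.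

Attention returns to C6-C7 and N2-C5, and to the distances between these atoms. At 75% of the stretch of the path in which the bonds change the electronic energy at B3LYP-D3(BJ)/def2-SVP in the gas phase is 49.7 kcal/mol below the complex of the two partners, with C6-C7 at 1.50 Å (bond order 1.11), N2-C5 at 1.85 Å (0.85). The point at 75% of that stretch is not the path's end: its energy stands 61.6 kcal/mol above the minimum at the product end of the path. The computed step has a reaction energy of -111.3 kcal/mol in electronic energy between the minima at the two ends of the path at B3LYP-D3(BJ)/def2-SVP in the gas phase.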